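The forecaster could see the structures, the bonds that change, the level and the medium, and it could see no number of the calculation. What can anyone read off the drawing? The step as drawn is `[CH:4]#[N+:9][NH-:1].CC(C)O[CH:3]=[C:2](C)C>>CC(C)O[C@@H:3]1[CH:4]=[N:9][NH:1][C:2]1(C)C`. As drawn, from left to right, this step is a 1,3-dipolar cycloaddition of a nitrile imine to an alkene. Partner A is `[CH:4]#[N+:9][NH-:1]`, which bears N1, C4 and N9, and partner B is `C[C:2](C)=[CH:3]OC(C)C`, which bears C2 and C3. In partner A, C4 is joined to N9 by a triple bond, and the drawing puts a formal plus charge on N9 and a formal minus charge on N1. In partner B, C3 bears the isopropoxy group and C2 bears two methyl groups. Two bonds form, C4-C3 and N1-C2, and the product holds a ring of five atoms.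

The forecaster reasoned that the oxygen on C3 should push density onto C2. It thought C4 should be the electrophilic end of partner A and N1 the nucleophilic end. The forecaster judged the pairing of N1 with C2 to be electronically mismatched. The forecaster expected the methyl groups on C2 and the isopropoxy group on C3 to add to the cost. It concluded that the barrier should be raised on both counts. The forecaster thought the large coefficient of the accepting orbital at C4 should draw C4-C3 in. It expected the methyl groups on C2 to keep N1-C2 longer. The forecaster judged that both bonds should still be distant from their final lengths. It concluded that the transition state should sit about midway along the path.

Each of these claims needs its own number, and the height of the climb comes first. What follows is electronic energy at ωB97M-V/def2-TZVP on geometries from B3LYP-D3(BJ)/def2-SVP in the gas phase, with each barrier counted from the separated molecules, wherever nothing else is named. How is the climb shared between the partners? The 14.6 kcal/mol of electronic energy to distort partner A, the 7.6 kcal/mol of electronic energy to distort partner B and the electronic interaction energy of -13.7 kcal/mol between them add up to the barrier of 8.5 kcal/mol in electronic energy above the separated molecules at B3LYP-D3(BJ)/def2-SVP in the gas phase. The electronic distortion energy of partner A at B3LYP-D3(BJ)/def2-SVP in the gas phase, 14.6 kcal/mol, is larger than that of partner B, 7.6 kcal/mol. The barrier to weigh is a barrier that comes to 12.5 kcal/mol in electronic energy above the separated molecules at ωB97M-V/def2-TZVP//B3LYP-D3(BJ)/def2-SVP in the gas phase. The blind forecast of 15.0 kcal/mol for the barrier in electronic energy above the separated molecules at ωB97M-V/def2-TZVP//B3LYP-D3(BJ)/def2-SVP in the gas phase came out 2.5 kcal/mol too high. The whole step comes with a -65.1 kcal/mol reaction energy in electronic energy between the separate, relaxed molecules of the two sides at ωB97M-V/def2-TZVP//B3LYP-D3(BJ)/def2-SVP in the gas phase.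

Is there an intermediate to reckon with on the way? The path runs in one stage. The saddle point carries a single imaginary frequency of 421i cm-1. Where do the two new contacts stand there? The optimised structure has a C4-C3 distance of 2.34 Å at the transition state. The forecast of 2.25 Å for C4-C3 came out 0.09 Å too short, which counts as a hit. The other contact shows an N1-C2 distance of 2.34 Å. The forecast of 2.45 Å for N1-C2 came out 0.11 Å too long, which counts as a hit. A length means little without its end point, and the finished ring has a C4-C3 distance of 1.52 Å at the product end of the path and an N1-C2 distance of 1.49 Å.

How far have the electrons moved by then? Charges are IAO charges and bond orders are Wiberg bond orders in the IAO basis, at B3LYP-D3(BJ)/def2-SVP. Partner A has taken up 0.06 e of charge at the transition state, and partner B has given up 0.06 e of charge at the transition state. Of the old bonds, the saddle point keeps C4-N9 with a bond order of 2.08 at the transition state, C3-C2 with a bond order of 1.53 and N9-N1 with a bond order of 1.47. The new contacts stand at C4-C3 with a bond order of 0.27 and N1-C2 with a bond order of 0.23. Do the two keep pace? At the transition state, C4-C3 and N1-C2 are about equally far along. What remains to be known is the place on the path. On average the two forming bonds stand at 26% of their change in bond order at the transition state. The blind forecast that the transition state would be central does not hold: this is an early transition state.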